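`O=c1o[cH:5][cH:8][cH:6][c:2]1C(F)(F)F.FC(F)(F)[C:7]#[CH:1]>>O=C1O[C@@H:5]2[CH:8]=[CH:6][C@@:2]1(C(F)(F)F)[C:7](C(F)(F)F)=[CH:1]2`

`O=c1o[cH:5][cH:8][cH:6][c:2]1C(F)(F)F.Br[C:7]#[CH:1]>>O=C1O[C@@H:5]2[CH:8]=[CH:6][C@@:2]1(C(F)(F)F)[C:7](Br)=[CH:1]2`

As drawn, from left to right, either reaction is a Diels-Alder reaction of a 2-pyrone with an alkyne.

One change separates the two drawings: the group on C7 of the alkyne. In the trifluoromethyl member C7 carries a trifluoromethyl group, and in the bromo member it carries a bromine atom. The other partner is the same pyrone in both, a six-membered unsaturated lactone ring. Its carbonyl carbon stands between the ring oxygen and C2, and C2 carries a trifluoromethyl group of its own. Going round the ring from C2 come C6, C8 and C5, and C5 is bonded to the ring oxygen. The alkyne is a terminal one: C1 carries a hydrogen.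

In both reactions two bonds form, C2-C7 and C5-C1, and no bond breaks. The ends of the pyrone's diene, C2 and C5, thus take up the two alkyne carbons. C7-C1 is a triple bond in the alkyne and a double bond in the product. C6-C8 rises to a double bond, while C2-C6 and C8-C5 are single bonds in the product.

The varied group sits directly on a reacting atom: C7 is an atom that gains a new bond. Each product is a bridged bicyclic lactone with C2 and C5 as bridgeheads, linked by the lactone unit, by C6-C8 and by C7-C1.

A gap is called only where it is larger than 1.0 kcal/mol; one set of geometries, from the gas phase, serves both media; the kind of energy and the level stay the same throughout: electronic energy, at B3LYP-D3(BJ)/def2-SVP; the two barriers have one kind of zero: the separated molecules.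

In the gas phase the calculation gives 19.2 kcal/mol for the trifluoromethyl member and 20.5 kcal/mol for the bromo member; between the two lies a gap of 1.3 kcal/mol, the trifluoromethyl member being the lower.

The barriers in a conductor-like polarizable continuum model of toluene are 19.2 kcal/mol for the trifluoromethyl member and 20.8 kcal/mol for the bromo member; the gap is 1.6 kcal/mol, and the lower barrier is the trifluoromethyl member's.

Between the gas phase and the conductor-like model of toluene the two barriers move by 0.0 kcal/mol (the trifluoromethyl member) and +0.3 kcal/mol (the bromo member); with its sign, as the bromo member's barrier less the trifluoromethyl member's, the gap reads +1.3 kcal/mol and then +1.6 kcal/mol: a move of 0.3 kcal/mol.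

With 533 pairs of 315 reactions of this class counted, the median size of a barrier's move is 0.7 kcal/mol, that of a gap's move 0.2 kcal/mol; 0.5 kcal/mol or less holds for eight of ten gaps; of the 344 pairs whose gap is called in the gas phase, the order is kept in the conductor-like model of toluene by 320, turned round by none and too close to call for 24; this pair is one of those counted.

As for a further pair of this class, carry the gap over from the gas phase to the conductor-like model of toluene unchanged and allow 0.5 kcal/mol, which covers eight cases of ten; a barrier by itself moves by 0.7 kcal/mol in the median, at least twice as far as a gap (0.2 kcal/mol); the 0.5 kcal/mol comes from the spread of the gaps' moves and holds nothing of the error of the continuum model.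

For this pair the gap's move is 0.3 kcal/mol: within the 0.5 kcal/mol of eight in ten; and the order stands: the lower barrier is the trifluoromethyl member's in the gas phase and in the conductor-like model of toluene.

How often such an estimate holds was counted on some computed cases of the class; for further cases it may hold less often.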